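How far along its path from reactant to product does the saddle point of the step `C/[N:8]=[C:9](\c1ccc(-c2ccc(F)cc2)cc1)[N:6]=[N+:7]=[N-:5]>>C[n:8]1[c:9](-c2ccc(-c3ccc(F)cc3)cc2)[n:6][n:7][n:5]1` lie, and where does that place the step among others of its class?

The one bond that has to be made is N8-N5; what has to give way is bond order in N8-C9, with every pair of atoms bonded in the reactant staying bonded in the product. The step drawn here, read from left to right, is an azide-tetrazole ring closure.

The reactant is `C/[N:8]=[C:9](/[N:6]=[N+:7]=[N-:5])c1ccc(-c2ccc(F)cc2)cc1`, an imidoyl azide. Its azide group stands on C9: N6 is the azide nitrogen bonded to C9, N7 is the central nitrogen with the formal positive charge, and N5 is the terminal nitrogen with the formal negative charge. C9 is also joined by a double bond to N8, and N8 carries a methyl group. The chain N8, C9, N6, N7, N5 therefore has N8 at one end and N5 at the other, and N8-N5 closes it.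

The product is `C[n:8]1[n:5][n:7][n:6][c:9]1-c1ccc(-c2ccc(F)cc2)cc1`, an isomer of the reactant, so no atom enters or leaves. Its tetrazole is a five-membered ring of four nitrogens and one carbon, and the ring runs N8, C9, N6, N7, N5. Read in a drawing of that ring with localised bonds, N8-C9 and N6-N7 drop to single bonds and C9-N6 rises to a double bond, in the same step in which N8-N5 forms.

The groups at the reacting atoms are two. N8 bears the methyl group, in the reactant as in the product, so the new bond forms at a nitrogen that carries carbon on both sides. C9 bears an aryl group: a benzene ring joined to C9, with a second benzene ring at its para position, and a fluorine at the para position of that second ring. N5, N6 and N7 carry nothing beyond one another and their neighbours in the chain.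

Counted from the minimum at the reactant end of the path, the energies are electronic, at B3LYP-D3(BJ)/def2-SVP in the gas phase; how far a bond has come is measured by the share made of its change in Wiberg bond order from end to end of the path. 13.0 kcal/mol up to the saddle point, -18.1 kcal/mol from end to end of the path. At the saddle point N8-N5 measures 2.20 Å (bond order 0.32). At the saddle point the forming bond has come 23% of its way; its class, 382 steps computed alike, has a median of 36%, with eight of ten from 23% to 39%: this step lies at the lower edge of that span, within a point of its end. Up to a reaction energy of +0.9 kcal/mol, their median, these steps make up the half with the lower reaction energies, with saddle points at a median of 25%; the other half at 38%: in this class the bonds have come less far at the saddle points of the steps with the lower reaction energies; this step is of the half with the lower reaction energies. Three classes computed alike, in the order of their median reaction energies, each with that median and with the median of how far the bonds have come at its saddle points: an allylboration of an aldehyde, 67 steps: -36.4 kcal/mol, 38%; a 1,3-dipolar cycloaddition of a nitrone to an alkene, 415 steps: -20.9 kcal/mol, 39%; this step's class, 382 steps: +0.9 kcal/mol, 36%. A next step of this step's class has 13 points to allow for around the class's median: eight of ten or more of its steps keep within that; less far the lower that next step's reaction energy. At the more reliable ωB97M-V/def2-TZVP the median reaction energy for this step's class would be about -5 kcal/mol in place of +0.9 kcal/mol, so over half of the steps counted for it are downhill, not uphill.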